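`C[CH:7]=[O:9].C[O:6][CH2:2]N`

Four atoms make up the ring in which everything happens at the saddle point: C2, O6, C7 and O9. Two of them come from the aldehyde `C[CH:7]=[O:9]`, namely the carbonyl carbon C7 and its oxygen O9. The other two come from `C[O:6][CH2:2]N`, where the methoxy oxygen O6 sits on the methylene carbon C2, which also carries the amino group. Reading across to the product `C[O:6][C@@H:7](C)[O:9][CH2:2]N`, the carbonyl group has slipped in between O6 and C2. The O6-C7 bond forms, the C2-O9 bond forms, and the C2-O6 bond breaks. The C7-O9 bond drops to a single bond. C7 ends up holding two oxygens, a methyl group and a hydrogen, and it is a new stereocentre.

For anyone planning to use such an insertion, the practical question is how high the climb to that ring is. A second question comes right with it: how much does the answer move when the same structures are handed to another level?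

On conventions, barriers are counted from the separated molecules; unless something else is named they are given in electronic energy, in the gas phase, at B3LYP-D3(BJ)/def2-SVP. The saddle point and the minima on both sides were optimised at that level, and each other level is a single point on those structures.

The shifts come before the barriers themselves, starting with the level that keeps the same basis set. Set against B3LYP-D3(BJ)/def2-SVP, B3LYP/def2-SVP//B3LYP-D3(BJ)/def2-SVP raises the barrier, counted from the separated molecules, by 5.5 kcal/mol, both in electronic energy in the gas phase. Next come the two levels with the other basis set. Set against B3LYP-D3(BJ)/def2-SVP, M06-2X/def2-TZVP//B3LYP-D3(BJ)/def2-SVP raises the barrier, counted from the separated molecules, by 5.1 kcal/mol, both in electronic energy in the gas phase. Set against B3LYP-D3(BJ)/def2-SVP, ωB97M-V/def2-TZVP//B3LYP-D3(BJ)/def2-SVP raises the barrier, counted from the separated molecules, by 4.1 kcal/mol, both in electronic energy in the gas phase.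

Now the heights of the climb, in the same order of levels. The calculation gives the full set side by side: keeping the structures of the saddle point and of the minima on both sides as B3LYP-D3(BJ)/def2-SVP gave them, the barrier in electronic energy above the separated molecules in the gas phase is 40.6 kcal/mol at B3LYP-D3(BJ)/def2-SVP, 46.1 kcal/mol at B3LYP/def2-SVP, 45.8 kcal/mol at M06-2X/def2-TZVP and 44.7 kcal/mol at ωB97M-V/def2-TZVP.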